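`CC(=O)C[N+:4]([B-:1](F)(F)[CH2:3][CH:6]=[CH2:8])=[CH2:2]>>CC(=O)C[N:4]([B:1](F)F)[CH2:2][CH2:8][CH:6]=[CH2:3]`

`CCC(=O)C[N+:4]([B-:1](F)(F)[CH2:3][CH:6]=[CH2:8])=[CH2:2]>>CCC(=O)C[N:4]([B:1](F)F)[CH2:2][CH2:8][CH:6]=[CH2:3]`

One class holds both reactions shown: taken from left to right as drawn, either one is a transfer of the allyl group from boron to the imine carbon within the adduct of an allylborane with an imine, over a ring of six, giving an aminoborane.

The acetyl member and the propanoyl member differ in one group: the first carries an acetyl group where the second carries a propanoyl group. The left-hand side of each reaction holds a single molecule, the adduct. In it, N4 bears a formal positive charge and is double-bonded to the methylene carbon C2. B1 bears a formal negative charge, is bonded to N4 and carries two fluorines and an allyl group, which is attached through C3 and has its double bond between C6 and C8. The right-hand side holds a single neutral molecule, the aminoborane, in which B1 has three neighbours and N4 carries a chain of four carbons, C2, C8, C6 and C3. The new bond on the right-hand side is C8-C2, and C3-B1 is gone. C6-C3 rises to a double bond, while C8-C6 and N4-C2 each drop to a single bond. Both formal charges are gone as well. On each side the changed group stands on the unlabelled methylene carbon attached to N4, one carbon away from that atom, whose bonds change.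

The structures of reactants and products were optimised once, at B3LYP-D3(BJ)/def2-SVP, and their harmonic frequencies come from that level too; only the kind of energy changes; level and medium stay B3LYP-D3(BJ)/def2-SVP and the gas phase; right-hand side less left-hand side, taken between the reactant and the product, each at its lowest located minimum: that is either member's reaction energy; which member has the lower, that is the more negative, reaction energy is said only for differences above 1.0 kcal/mol; a molecule's zero-point-corrected energy takes in, beside the electronic energy, the energy that its harmonic vibrations keep at absolute zero.

Taken in electronic energy, the reaction energy is -23.4 kcal/mol in the acetyl member's case and -25.5 kcal/mol in the propanoyl member's; the difference comes to 2.1 kcal/mol, and the lower value belongs to the propanoyl member.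

The reaction energies in the zero-point-corrected energy are -21.6 kcal/mol (the acetyl member) and -23.7 kcal/mol (the propanoyl member); the propanoyl member's reaction energy is the lower of the two, by 2.1 kcal/mol.

The difference, the propanoyl member's reaction energy less the acetyl member's, is what a formal exchange would cost or give: the propanoyl member's reaction forwards together with the acetyl member's backwards.

On going from electronic energy to the zero-point-corrected energy the reaction energy of the acetyl member shifts by +1.8 kcal/mol, the one of the propanoyl member by +1.8 kcal/mol: the difference stays at -2.1 kcal/mol, the same to the tenth.

In this class, where 182 pairs of 134 reactions are counted, a reaction energy shifts by 1.8 kcal/mol in the median, a difference by 0.1 kcal/mol (sizes only); eight in ten differences change by 0.2 kcal/mol at most; a lower member is named in electronic energy in 102 pairs; in the zero-point-corrected energy that member stays lower in 97, gives way in none, and the call is too close in 5; the pairs counted for the class include this pair.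

For one more pair from the class, the difference in electronic energy is kept as the estimate in the zero-point-corrected energy, with 0.2 kcal/mol either way covering eight cases out of ten; in 97 of the 102 ranked pairs the lower member stays the same; for a single reaction energy the median shift is 1.8 kcal/mol: at least twice a difference's 0.1 kcal/mol; whether the harmonic treatment is right in itself, these counts do not say.

The rule holds exactly here: the difference is the same to the tenth at both settings; the ranking is the same both times: the propanoyl member lies lower in electronic energy and in the zero-point-corrected energy.

How often such an estimate holds was counted on some computed cases of the class; for further cases it may hold less often.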